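On seeing the structures, the forecaster thought of opposite charges waiting to cancel. The reactant `CC1([C:8](=[NH2+])[NH:2][O-:1])CC1` carries a formal negative charge on O1 and a formal positive charge on the nitrogen that is drawn doubly bonded to C8. O1 is joined to N2, and N2 is joined to C8. A new bond C8-O1 forms, which closes a ring of three atoms, C8, N2 and O1, in the product `CC1([C:8]2(N)[O:1][NH:2]2)CC1`. The neighbouring carbon of the cyclopropane ring, with its methyl group, takes no part in the change as drawn.

The forecaster reasoned that two opposite charges inside one small molecule would pull hard toward each other in the absence of any medium. It reasoned that only the tether through N2 kept O1 away from C8, so that the angle at N2 would have to close and C8 would have to give up its flat arrangement. Against the closure the forecaster pictured the cost of giving up the sharing of charge among C8 and its two nitrogens, and the cost of building so small a ring with two heteroatoms in it. The pull between the charges was expected to outweigh these costs, so the climb was expected to be small. From that same pull the forecaster inferred that the saddle point would come before the midpoint of the bond formation, with the gap between C8 and O1 only partly closed.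

What has to be known before any of this can be weighed? The geometry at the saddle point comes up at once. The calculation gives C8-O1 measuring 2.11 Å at the transition state, against C8-O1 measuring 1.41 Å at the product end of the path. On this distance: the blind forecast of 2.00 Å for C8-O1 at the transition state was 0.11 Å too short, which counts as a hit.

A distance alone does not say how much of a bond is there, and a definition is needed for that question: bond orders are Wiberg bond orders in the IAO basis and charges are IAO charges, at B3LYP-D3(BJ)/def2-SVP. With that settled, the calculation gives a C8-O1 bond order of 0.25 at the transition state and an N2-C8 bond order of 1.22. How far along its own change is the new bond at that point? By the calculation, C8-O1 has made -5% of its change in bond order. Is there a hidden second phase on the way? By the calculation, along the path the bonds change in one stage.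

Do the charges cancel on the way up? The calculation puts 0.18 e on C8 at the reactant end of the path and -0.57 e on O1. At the top it puts 0.36 e on C8 at the transition state and -0.63 e on O1. On the position of the saddle point: the blind forecast that the transition state would be early holds: the saddle point is early.

Now the energies, and a convention has to be fixed for them: barriers are counted from the minimum at the reactant end of the path; unless something else is named they are given in electronic energy, in the gas phase, at ωB97M-V/def2-TZVP//B3LYP-D3(BJ)/def2-SVP. What does the closure return once the ring is made? The calculation gives a reaction energy in electronic energy between the minima at the two ends of the path at ωB97M-V/def2-TZVP//B3LYP-D3(BJ)/def2-SVP in the gas phase that comes to -1.0 kcal/mol. How high is the climb, and does the answer depend on the functional? In the calculation, keeping the structures of the saddle point and of the minima on both sides as B3LYP-D3(BJ)/def2-SVP gave them, the barrier in electronic energy above the minimum at the reactant end of the path in the gas phase is 33.7 kcal/mol at B3LYP-D3(BJ)/def2-SVP, 30.9 kcal/mol at M06-2X/def2-TZVP and 28.6 kcal/mol at ωB97M-V/def2-TZVP. On the height of the climb: the blind forecast of 7.0 kcal/mol for the barrier in electronic energy above the minimum at the reactant end of the path at ωB97M-V/def2-TZVP//B3LYP-D3(BJ)/def2-SVP in the gas phase was 21.6 kcal/mol too low.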